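The forecaster saw the two drawn structures, the bonds that change, the method and the medium. It saw no energy, no length and no bond order. The starting material is `Oc1ccc(/[CH:7]=[CH:2]\[O:5][CH2:6][CH:4]=[CH2:9])cc1` and the product is `Oc1ccc([C@@H:7]([CH2:9][CH:4]=[CH2:6])[CH:2]=[O:5])cc1`.

What can be read off the drawings? An allyl group hangs on O5 through C6, and O5 sits on C2 of a double bond whose other end, C7, carries the hydroxyphenyl ring. In the product the allyl group is attached to C7 through C9, and C2 and O5 make up an aldehyde. O5-C6 breaks and C7-C9 forms. The reacting atoms O5, C2, C7, C9, C4 and C6 close a ring of six at the saddle point, a chair.

How high did the forecaster set the barrier? The forecaster reasoned that the aryl group on C7 could spread out whatever radical or charge character develops there as the carbon-oxygen bond loosens, which should help the transition state somewhat. It thought that the cis double bond would cost part of that help again through the placing of the aryl group in the chair. The hydroxyl group was thought to be remote and innocent. The barrier was therefore expected to be an ordinary one for ethers of this kind in the gas phase.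

Where did it put the saddle point, and with what lengths? The forecaster reasoned that trading a carbon-oxygen single bond for a carbonyl group should make the step exergonic, and that the transition state would be central. It expected the aryl group to encourage a more dissociative geometry, so the forming bond should be somewhat long. The breaking bond was expected to be stretched to a lesser distance than the forming one.

Now the optimised structure, starting with the new bond. The chair has a C7-C9 distance of 2.49 Å at the transition state, on the way to a C7-C9 distance of 1.56 Å at the product end of the path. The blind forecast of 2.28 Å for C7-C9 at the transition state was 0.21 Å too short.

The ether bond comes next. It starts from an O5-C6 distance of 1.42 Å at the reactant end of the path and reaches an O5-C6 distance of 2.01 Å at the transition state. On this distance, the forecast of 1.93 Å for O5-C6 was 0.08 Å too short, which counts as a hit.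

How far have the two bonds come? A word on the bookkeeping: the charges are IAO charges and the bond orders are of Wiberg's kind, in the IAO basis, at B3LYP-D3(BJ)/def2-SVP. By that count C7-C9 stands at 25% of its change in bond order at the transition state, and O5-C6 stands at 61% of its change in bond order. Over the pair, the two forming and breaking bonds have made 43% of their change in bond order on average. As to the place of the saddle point on the path, the blind forecast that the transition state would be central holds: the saddle point is central.

What does the climb cost? The convention for energies: barriers are counted from the minimum at the reactant end of the path; unless something else is named they are given in free energy (low modes after Grimme, 1 atm), in the gas phase, at PBE0-D3(BJ)/def2-SVP//B3LYP-D3(BJ)/def2-SVP. The reaction ends with a reaction energy in free energy (low modes after Grimme, 1 atm) between the minima at the two ends of the path at PBE0-D3(BJ)/def2-SVP//B3LYP-D3(BJ)/def2-SVP in the gas phase that comes to -13.0 kcal/mol. The calculation finds a barrier in free energy (low modes after Grimme, 1 atm) above the minimum at the reactant end of the path at PBE0-D3(BJ)/def2-SVP//B3LYP-D3(BJ)/def2-SVP in the gas phase that comes to 28.1 kcal/mol. The blind forecast of 29.0 kcal/mol for the barrier in free energy (low modes after Grimme, 1 atm) above the minimum at the reactant end of the path at PBE0-D3(BJ)/def2-SVP//B3LYP-D3(BJ)/def2-SVP in the gas phase was 0.9 kcal/mol too high, which counts as a hit.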